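`C=C/[CH:4]=[N+:2](\C)[CH2-:3].COC(=O)OC[C:1]#[CH:9]`

Class, keep your eye on one position: the methylene group attached to the alkyne carbon C1, and what that methylene carries. Four groups are tried there: methoxycarbonyloxy, methoxymethyl, oxazol-2-yl and ethoxy. Here is one member as drawn, with labels on the reacting atoms: `C=C/[CH:4]=[N+:2](\C)[CH2-:3].COC(=O)OC[C:1]#[CH:9]>>C=C[C@@H:4]1[N:2](C)[CH2:3][CH:9]=[C:1]1COC(=O)OC`.

What do all four share? Each starts from the same molecule, `C=C/[CH:4]=[N+:2](/[CH2-:3])C`, where you can read N2 as formally positive, C3 as formally negative and C4 as doubly bonded to N2. That molecule meets a terminal alkyne at C1 and C9. Two bonds form, C4-C1 and C3-C9. C4-N2 drops to a single bond, and the triple bond C1-C9 ends up double. At the transition state of every member, the reacting atoms C4, N2, C3, C9 and C1 form a ring of five atoms. Look at the drawn product and you find a five-membered ring with N2 in it.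

So what differs? The alkyne does. Beside the one in the reaction above, you have `[CH:9]#[C:1]CCOC`, `[CH:9]#[C:1]Cc1ncco1` and `[CH:9]#[C:1]COCC`. In all of them the varied group stands on the methylene next to C1, and it touches none of the reacting atoms directly. You can sort the groups by the atom bonded to that methylene. The methoxycarbonyloxy and ethoxy groups put an oxygen there. The methoxymethyl group puts a carbon there, a second methylene with its oxygen one step out, and the oxazol-2-yl group puts a ring carbon there.

How high are the barriers? From here on, what follows is electronic energy at ωB97M-V/def2-TZVP on geometries from B3LYP-D3(BJ)/def2-SVP in the gas phase, with each barrier counted from the separated molecules, wherever nothing else is named. The calculation ranks the four, in rising order of the barrier in electronic energy above the separated molecules at ωB97M-V/def2-TZVP//B3LYP-D3(BJ)/def2-SVP in the gas phase: the oxazol-2-yl member, -3.3 kcal/mol, and the methoxycarbonyloxy member, -3.0 kcal/mol, about the same; the ethoxy member, -0.4 kcal/mol; the methoxymethyl member, 1.6 kcal/mol. Those barriers cover a range of 4.9 kcal/mol between the lowest and the highest value of the barrier in electronic energy above the separated molecules at ωB97M-V/def2-TZVP//B3LYP-D3(BJ)/def2-SVP in the gas phase in the series.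

What do the transition states look like? One convention comes in here: by bond order is meant the Wiberg bond order in the IAO basis, at B3LYP-D3(BJ)/def2-SVP. Where on the path do they stand? The transition state is early in all four members.

And the two distances between the reacting carbons? Take the two members with the groups named at the head of the list: the optimised structures have C4-C1 at 2.64 Å and C3-C9 at 2.35 Å at the transition state of the methoxycarbonyloxy member, and C4-C1 at 2.60 Å and C3-C9 at 2.35 Å at the transition state of the methoxymethyl member. For the remaining two you find C4-C1 at 2.58 Å and C3-C9 at 2.34 Å at the transition state of the oxazol-2-yl member, and C4-C1 at 2.62 Å and C3-C9 at 2.38 Å at the transition state of the ethoxy member.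

How evenly do the two bonds change? You get a synchronicity of 0.78 at the transition state of the methoxycarbonyloxy member, and a synchronicity of 0.81 at the transition state of the methoxymethyl member. Beside these stand a synchronicity of 0.81 at the transition state of the oxazol-2-yl member, and a synchronicity of 0.79 at the transition state of the ethoxy member.

Now turn from the saddle point to the product. In rising order of the reaction energy in electronic energy between the separate, relaxed molecules of the two sides at ωB97M-V/def2-TZVP//B3LYP-D3(BJ)/def2-SVP in the gas phase: the methoxycarbonyloxy member, -86.7 kcal/mol; the oxazol-2-yl member, -85.4 kcal/mol, and the ethoxy member, -84.5 kcal/mol, about the same; the methoxymethyl member, -82.2 kcal/mol. Does the reaction energy go along with the barrier here? Among the four members, in every pair that differs in both, the lower barrier in electronic energy above the separated molecules at ωB97M-V/def2-TZVP//B3LYP-D3(BJ)/def2-SVP in the gas phase goes with the lower reaction energy between the separate, relaxed molecules of the two sides; in one further pair the barrier differs though the reaction energy does not.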